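I start with the drawing. Here is the step as drawn: `CCOC(=O)c1ccc[c:5](-[c:3]2[n:4][o:1][c:9](=O)[o:7]2)c1>>CCOC(=O)c1ccc[c:5]([N:4]=[C:3]=[O:7])c1.O=[C:9]=[O:1]`. C3 carries the benzene ring, bonded through C5. The ester group stands on that ring, meta to C5. N4 is one ring neighbour of C3 and is bonded to O1. O7 is the other ring neighbour of C3 and is bonded to C9. C9 bears a carbonyl oxygen and is bonded to O1. The heterocycle has five atoms.

As drawn, from left to right, this step is a loss of carbon dioxide from a dioxazolone to an isocyanate (the Lossen type).

Now the bonds. C5-N4 forms. C5-C3 breaks. N4-O1 breaks. C9-O7 breaks. C3-O7 rises to a double bond. O1-C9 rises to a double bond as well. So C5 has to move from C3 to N4, and C9 leaves with O1 and its carbonyl oxygen as carbon dioxide.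

What would a forecaster make of this from the structures alone? The forecaster judged N4-O1 to be the weakest bond in the reactant. It reasoned that the stretching of N4-O1 would carry the climb to the transition state. The forecaster argued that the shift of C5 needed an electron-deficient nitrogen. It expected C5-N4 to start only once N4-O1 had largely broken. That would leave C5-C3 intact at an early transition state. The migration would then come on the far side of the saddle point, so the path should run in two stages. The forecaster judged the height of the barrier from the cost of cleaving N4-O1 against the gain of carbon dioxide.

Now I follow the path. I need two conventions. By bond order is meant the Wiberg bond order in the IAO basis. Unless something else is named, an energy here is an electronic energy at B3LYP-D3(BJ)/def2-SVP in the gas phase, and a barrier is counted from the minimum at the reactant end of the path. I watch N4-O1 and C9-O7 here. 1% into the stretch of the path in which the bonds change, the electronic energy at B3LYP-D3(BJ)/def2-SVP in the gas phase stands at 11.1 kcal/mol above the minimum at the reactant end of the path; C5-N4 is 2.40 Å long (bond order 0.01), C5-C3 is 1.50 Å long (0.99), N4-O1 is 1.45 Å long (0.95), C9-O7 is 1.50 Å long (0.85).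

Where does the transition state lie? The transition state lies at 35% of the stretch of the path in which the bonds change. In the calculation, the climb comes out as a 42.2 kcal/mol barrier in electronic energy above the minimum at the reactant end of the path at B3LYP-D3(BJ)/def2-SVP in the gas phase. Beside it stands a 44.9 kcal/mol barrier in electronic energy above the minimum at the reactant end of the path at ωB97M-V/def2-TZVP//B3LYP-D3(BJ)/def2-SVP in the gas phase. On the height of the climb, the blind forecast of 31.0 kcal/mol for the barrier in electronic energy above the minimum at the reactant end of the path at B3LYP-D3(BJ)/def2-SVP in the gas phase lies 11.2 kcal/mol under the calculated value. As for the position of the saddle point, the blind forecast that the transition state would be early does not hold: judged by how far the bond changes have come, the transition state is central.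

Do the bonds change together or one after the other? Along the path C5-C3 lags behind N4-O1. Along the path C5-N4 lags behind C9-O7. The blind forecast that N4-O1 would change before C5-N4 along the path holds: along the path N4-O1 changes before C5-N4. I take the bonds one by one. C9-O7 is half changed at 19% of the stretch of the path in which the bonds change, and N4-O1 is half changed at 29% of that stretch. C5-N4 is half changed at 59% of that stretch, and C5-C3 is half changed at 60% of that stretch. For the overall shape of the path, the blind forecast that the path would run in two stages does not hold: along the path the bonds change in one stage.

Then I turn to C5-N4 and C5-C3. 75% into the stretch of the path in which the bonds change, the electronic energy at B3LYP-D3(BJ)/def2-SVP in the gas phase stands at 3.8 kcal/mol above the minimum at the reactant end of the path; C5-N4 is 1.57 Å long (bond order 0.78), C5-C3 is 1.79 Å long (0.28), N4-O1 is 2.54 Å long (0.00), C9-O7 is 2.48 Å long (0.02). At 75% of that stretch the path is not yet at its end: the energy there lies 49.9 kcal/mol above the minimum at the product end of the path. The calculation gives a -46.1 kcal/mol reaction energy in electronic energy between the minima at the two ends of the path at B3LYP-D3(BJ)/def2-SVP in the gas phase.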